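In the reactant `C[Si](C)(C)OC[CH2:4][N+:6]#[C-:9]`, the reacting atoms are the methylene carbon C4 and the isocyanide group it carries, N6 and C9. N6 is bonded to C4 and triple-bonded to the terminal carbon C9, with a formal positive charge on N6 and a formal negative charge on C9. Next to C4 stands a second methylene group, which bears the oxygen of a trimethylsilyl ether. The product is `C[Si](C)(C)OC[CH2:4][C:9]#[N:6]`. The step drawn here, read from left to right, is a rearrangement of an isocyanide to a nitrile. C4-C9 forms as the new bond, and C4-N6 breaks. Both changes fall on C4, which keeps a single bond to the group of two atoms, now through C9. In the product, C9 stands between C4 and N6, and N6 is the terminal atom, triple-bonded to C9. Neither C9 nor N6 carries a formal charge on the product side. Both reaction energies are differences between the reactant and the product, each at its lowest located minimum, product side less reactant side; in this class one molecule becomes another; the level is B3LYP-D3(BJ)/def2-SVP in the gas phase, for geometries and harmonic frequencies too; each species counts as an ideal gas at 1 atm, 298.15 K. A correction of +0.2 kcal/mol leads from this step's reaction energy of -20.3 kcal/mol in electronic energy to -20.1 kcal/mol in free energy. By itself the entropy term is +0.1 kcal/mol: no molecule is gained or lost, so little free motion is traded for vibration or back; beside the entropy term stands +0.1 kcal/mol of zero-point energy and thermal enthalpy. Over 14,077 computed steps of every class in which one molecule becomes another (up to 26 non-hydrogen atoms), the corrections have their median at 0.0 kcal/mol; -1.7 kcal/mol to +2.8 kcal/mol holds four in five; where no class is known, nothing is added to the electronic reaction energy; keep a margin of 2.8 kcal/mol. Within the class, over 192 counted steps, the correction has its median at +0.4 kcal/mol; +0.1 kcal/mol to +0.5 kcal/mol holds four of five; the step told here stands inside that range. On a further step of the class the estimate of the reaction energy in free energy is its electronic reaction energy plus 0.4 kcal/mol, give or take 0.3 kcal/mol, as far as that range reaches from the median; a margin here is on the correction alone, not on the reaction energy's own accuracy. Here the rule by the count of molecules leaves -20.3 kcal/mol as it stands, and the calculation gives -20.1 kcal/mol: a gap of 0.2 kcal/mol, inside that rule's margin of 2.8 kcal/mol. The class's rule, worked likewise: -20.3 kcal/mol plus 0.4 kcal/mol gives -19.9 kcal/mol, 0.2 kcal/mol from the computed -20.1 kcal/mol, inside the class's margin of 0.3 kcal/mol; on this step neither rule is the closer.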